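Start with what sits at the reacting atoms in the drawing: `CC(=O)[N-:3][N+:5](C)=[CH2:9].C[C:2]#[C:4]C=O>>CC(=O)[N:3]1[N:5](C)[CH2:9][C:4](C=O)=[C:2]1C`. The step drawn here, read from left to right, is a 1,3-dipolar cycloaddition of an azomethine imine to an alkyne.

The first molecule, `[CH2:9]=[N+:5](C)[N-:3]C(C)=O`, offers a chain of three reacting atoms: N3, N5 and C9. N3 carries the formal negative charge and an acetyl group, whose carbonyl carbon is bonded directly to it. N5, the central atom of the chain, carries the formal positive charge and a methyl group, and it is joined to N3 by a single bond and to C9 by a double bond. C9 is a plain methylene end with two hydrogens and no other group.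

The second molecule, `C[C:2]#[C:4]C=O`, is an alkyne with a different group on each end. C2 bears a methyl group, and C4 bears an aldehyde group, whose carbonyl carbon is bonded directly to C4. The ends of the chain differ and the ends of the alkyne differ, and the drawing pairs C9 with C4 and N3 with C2.

Two bonds form, C9-C4 and N3-C2. C9-N5 drops to a single bond, and C4-C2 drops from a triple to a double bond. The acetyl carbonyl and the aldehyde carbonyl appear unchanged on the two sides of the arrow.

What is new in the product, `CC(=O)[N:3]1[C:2](C)=[C:4](C=O)[CH2:9][N:5]1C`, is a five-membered ring of N3, N5, C9, C4 and C2, with no formal charges. Its one carbon-carbon double bond lies between C4 and C2, and C9 is now a ring methylene.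

The geometries come from B3LYP-D3(BJ)/def2-SVP; the barriers, electronic energies in the gas phase, count from the separated molecules. The barrier of this step: 4.0 kcal/mol at B3LYP-D3(BJ)/def2-SVP; 8.2 kcal/mol at B3LYP-D3(BJ)/def2-TZVP; the move, +4.2 kcal/mol. Of its class 53 steps are computed alike: for them that move has a median of +3.3 kcal/mol, and eight of ten lie between +2.9 kcal/mol and +4.3 kcal/mol: this step lies inside that span. Add the class's median to a barrier at B3LYP-D3(BJ)/def2-SVP: in eight of ten or more of these steps the sum lay within 1.0 kcal/mol of the barrier at B3LYP-D3(BJ)/def2-TZVP; on a next step of the class allow for as much. For this step the sum is 7.3 kcal/mol and the barrier at B3LYP-D3(BJ)/def2-TZVP 8.2 kcal/mol: 0.9 kcal/mol apart, within the allowance; taken as it is, the barrier at B3LYP-D3(BJ)/def2-SVP misses that at B3LYP-D3(BJ)/def2-TZVP by 4.2 kcal/mol; this step is not among the 53 steps counted.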